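How hard is it for these two molecules to swap hydrogens with no help, `COC[CH2:7][OH:5].C/[N:6]=[CH:9]/c1ccoc1>>COC[CH:7]=[O:5].C[NH:6][CH2:9]c1ccoc1`, and what does the transition state look like?

The forecaster reasoned at once that H7 would move as a hydride from C7 to C9, and it reasoned that H5 would move as a proton from O5 to N6. It reasoned that no catalyst or metal would be there to bring the partners together. It argued that nothing would ease the charge separation as hydride left C7 and the proton left O5. The forecaster judged that this array of partial bonds would be intrinsically costly to reach. It argued that assembling two separate molecules would add an entropy penalty to the free energy. The forecaster concluded that both costs would go into the barrier.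

Then came the position of the transition state. The forecaster reasoned that the overall reaction should release free energy, since a carbon-oxygen double bond plus a nitrogen-hydrogen bond would be worth more than a carbon-nitrogen double bond plus an oxygen-hydrogen bond. That balance should put the transition state close to the midpoint of the path, and the forecaster concluded that the position would be central. It pictured the proton as somewhat behind the hydride, and it expected O5-H5 to be stretched but clearly still present. It expected the forming H5-N6 bond to be the longer of those two.

Now let us go through what the calculation gives, one item at a time, and fix the cast of molecules to begin with. As drawn, from left to right, this step is an uncatalysed transfer of two hydrogens from an alcohol to an imine. Partner A is `COC[CH2:7][OH:5]`, which bears H7, H5, O5 and C7, and partner B is `C/[N:6]=[CH:9]/c1ccoc1`, which bears N6 and C9. In partner A, C7 carries H7 and O5 carries H5. In partner B, N6 and C9 are joined by a double bond, and C9 also carries the furan ring. As drawn, H7-C9 and H5-N6 form, and H7-C7 and O5-H5 break.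

Next we need a yardstick for the energies. The level is ωB97M-V/def2-TZVP//B3LYP-D3(BJ)/def2-SVP in the gas phase, the energies are given in free energy (low modes after Grimme, 1 atm) and a barrier is counted from the separated molecules, unless something else is named. Look at the frontier orbitals of the separated partners. The gap from the HOMO of partner A to the LUMO of partner B at B3LYP-D3(BJ)/def2-SVP, 6.2 eV, is smaller than the gap from the HOMO of partner B to the LUMO of partner A at B3LYP-D3(BJ)/def2-SVP, 7.6 eV. Now consider what it costs to bend each partner into its saddle-point shape, and what the two bent partners offer each other. The 76.6 kcal/mol of electronic energy to distort partner A, the 11.0 kcal/mol of electronic energy to distort partner B and the electronic interaction energy of -65.5 kcal/mol between them add up to the barrier of 22.1 kcal/mol in electronic energy above the separated molecules at B3LYP-D3(BJ)/def2-SVP in the gas phase. Then comes the full climb, the one your question asked about. For the whole step the calculation gives a barrier that comes to 42.9 kcal/mol in free energy (low modes after Grimme, 1 atm) above the separated molecules at ωB97M-V/def2-TZVP//B3LYP-D3(BJ)/def2-SVP in the gas phase. The blind forecast of 37.0 kcal/mol for the barrier in free energy (low modes after Grimme, 1 atm) above the separated molecules at ωB97M-V/def2-TZVP//B3LYP-D3(BJ)/def2-SVP in the gas phase was 5.9 kcal/mol too low.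

Let us turn to the geometry of the saddle point, beginning with the hydrogen that passes from O5 to N6. On the oxygen side, the calculation shows an O5-H5 distance of 0.99 Å at the reactant end of the path and then an O5-H5 distance of 1.45 Å at the transition state. The forecast of 1.15 Å for O5-H5 was 0.30 Å too short. On the nitrogen side, the optimised structure has an H5-N6 distance of 1.02 Å at the product end of the path to compare with an H5-N6 distance of 1.11 Å at the transition state. The forecast of 1.35 Å for H5-N6 was 0.24 Å too long.

The other hydrogen, H7, is the one that passes from C7 to C9. For the bond it leaves, the structures give an H7-C7 distance of 1.11 Å at the reactant end of the path and then an H7-C7 distance of 1.27 Å at the transition state. For the bond it joins, they give an H7-C9 distance of 1.53 Å and then an H7-C9 distance of 1.12 Å at the product end of the path.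

Lengths alone leave a question open: how far has each bond come? Charges are IAO charges and bond orders are Wiberg bond orders in the IAO basis, at B3LYP-D3(BJ)/def2-SVP. For the two bonds that break, the bond order of H7-C7 at the transition state, 0.58, is larger than that of O5-H5, 0.24. For the two that form, the bond order of H5-N6 at the transition state, 0.66, is larger than that of H7-C9, 0.32. Between the heavy atoms, the optimised structure has C7-O5 with a bond order of 1.32 at the transition state and C9-N6 with a bond order of 1.35. Measured against the whole change from reactant to product, O5-H5 stands at 70% of its change in bond order, and H5-N6 stands at 69% of its change in bond order. Around H7, H7-C7 stands at 39% of its change in bond order, and H7-C9 stands at 35% of its change in bond order. Along the path H5-N6 changes before H7-C9, and along the path H7-C7 lags behind O5-H5. The forecast that the proton would be somewhat behind the hydride does not hold: the proton is ahead. Where does that leave the transition state as a whole? The four forming and breaking bonds have made 53% of their change in bond order on average at the transition state. The blind forecast that the transition state would be central holds: the transition state is central.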